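Which bonds have to be made and broken in `CC(=O)O[C@H]1C[C@@H:9]2[CH:5]=[N:3][C@@:2]1(C)[N:6]=[N:4]2>>CC(=O)O[C@H]1C[CH:9]=[CH:5][N:3]=[C:2]1C.[N:4]#[N:6]`, and what barrier does the calculation give for that change?

The bonds to break are C2-N6 and N4-C9, and these two tie the N6-N4 unit to the rest of the reactant. As drawn, from left to right, this step is a retro-Diels-Alder loss of dinitrogen from the bicyclic adduct of an azine and an alkene. Between atoms that were apart, no bond has to be made. The reactant has two bridgehead atoms, C2 and C9, joined by three bridges of two atoms each. One bridge is the N6-N4 double bond, a second is the C5-N3 double bond, and the third is a methylene group on C9 next to a ring carbon that carries an acetoxy group and is bonded to C2. C2 also bears a methyl group, while C9 and C5 bear one hydrogen each. The product is dinitrogen, with N6-N4 as its triple bond, and one six-membered ring containing a single nitrogen. In that ring C2-N3 rises to a double bond, C9-C5 rises to a double bond, and C5-N3 drops to a single bond. N3 now stands between C2 and C5, and C9 bears its hydrogen on a carbon-carbon double bond.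

On geometries from B3LYP-D3(BJ)/def2-SVP throughout: electronic energies in the gas phase, with barriers from the reactant at its lowest located minimum. This step's barrier reads 6.5 kcal/mol at B3LYP-D3(BJ)/def2-SVP and 5.6 kcal/mol at B3LYP-D3(BJ)/def2-TZVP, a move by -0.9 kcal/mol. Over 376 steps of the class, computed alike, that change has a median of -1.3 kcal/mol; its middle eight tenths run from -1.5 kcal/mol to -1.1 kcal/mol: this step lies over the upper end of that span. What carries over to a next step computed alike is the barrier at B3LYP-D3(BJ)/def2-SVP plus the class's median, with an allowance of 0.2 kcal/mol, as an estimate of the barrier at B3LYP-D3(BJ)/def2-TZVP: in the class itself that held for eight of ten or more of the steps. Left as it stands, this step's 6.5 kcal/mol at B3LYP-D3(BJ)/def2-SVP lies 0.9 kcal/mol from its barrier at B3LYP-D3(BJ)/def2-TZVP; the sum with the median, 5.2 kcal/mol, is 0.4 kcal/mol off, outside the allowance. This step belongs to the 376 steps counted.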